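`CC(=O)OC[N+:7]([BH-:8](C)C)=[CH2:4]>>CC(=O)OC[N:7]([B:8](C)C)[CH3:4]`

`C[BH-:8](C)[N+:7](c1ccc(Br)cc1)=[CH2:4]>>C[B:8](C)[N:7](c1ccc(Br)cc1)[CH3:4]`

The two reactions shown share their class: either one, taken from left to right as drawn, is a hydride shift from boron to carbon in the Lewis adduct of a borane and an imine.

A single change separates the two structures: the group on N7, acetoxymethyl in the acetoxymethyl member and 4-bromophenyl in the 4-bromophenyl member. On the left-hand side of each reaction, N7 carries a formal positive charge and B8 a formal negative one; N7 is joined to the methylene carbon C4 by a double bond and to B8 by a single bond, and B8 bears the hydrogen H8 and two methyl groups. On the right-hand side both formal charges are gone, and B8 is a three-coordinate boron. In both reactions alike, the right-hand side has the new bond H8-C4, and B8-H8 is lost. C4-N7 drops to a single bond, so that C4, now carrying the former H8, is a methyl group on N7. The changed group stands on N7 on both sides, directly on an atom whose bonds change and next to C4 and B8. In the acetoxymethyl member, N7 is bonded to the methylene carbon of the group, and an oxygen links that carbon to the acetyl carbonyl further off. In the 4-bromophenyl member, N7 is bonded to a ring carbon, and the bromine stands at the para position of that ring.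

For both members the reaction energy is taken between the reactant and the product, each at its lowest located minimum, right-hand side less left-hand side; what is compared throughout is the reaction energy at B3LYP-D3(BJ)/def2-SVP in the gas phase; lower means more negative or less positive, and a lower member is named only where the two differ by more than 1.0 kcal/mol; the same structures, optimised at B3LYP-D3(BJ)/def2-SVP, are used for both kinds of energy, and the harmonic frequencies come from that level; free energy is meant at 298.15 K, with each molecule as an ideal gas at 1 atm.

The acetoxymethyl member's reaction energy in electronic energy amounts to -39.8 kcal/mol, the 4-bromophenyl member's to -37.7 kcal/mol, so that the acetoxymethyl member lies 2.1 kcal/mol lower.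

In free energy the reaction energy of the acetoxymethyl member is -38.1 kcal/mol and that of the 4-bromophenyl member -38.9 kcal/mol; with a difference of 0.8 kcal/mol no lower member is named.

Run the 4-bromophenyl member's reaction forwards and the acetoxymethyl member's backwards, on paper: the energy of that exchange is the 4-bromophenyl member's reaction energy less the acetoxymethyl member's.

The acetoxymethyl member's reaction energy shifts by +1.7 kcal/mol between electronic energy and free energy; the 4-bromophenyl member's shifts by -1.2 kcal/mol: the difference goes from +2.1 kcal/mol to -0.8 kcal/mol, a change of 2.9 kcal/mol.

From 80 reactions of this class 115 pairs were formed and counted: a reaction energy shifts by 2.0 kcal/mol in the median, a difference by 0.6 kcal/mol (sizes only); eight in ten differences change by 1.2 kcal/mol at most; 79 pairs can be ranked in electronic energy, and in free energy the ranking is unchanged in 63, reversed in none and lost, as too close, in 16; this pair was itself counted.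

If the pair is a new one of this class, the difference in electronic energy serves as the estimate in free energy, to within 1.2 kcal/mol eight times out of ten; the lower member stays the lower in 63 of 79 pairs that can be ranked; for a single reaction energy the median shift is 2.0 kcal/mol, two times the difference's 0.6 kcal/mol or more; the counts compare one setting with the other and give no verdict on the harmonic treatment.

In this pair the difference changes by 2.9 kcal/mol, outside the rule's 1.2 kcal/mol; the ranking that can be given in electronic energy, with the acetoxymethyl member lower, is too close to call in free energy.

How often such an estimate holds was counted on some computed cases of the class; for further cases it may hold less often.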